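The groups at the reacting atoms can be read off the drawn reaction, `N#[C:4][CH:2](N)[CH2:3][CH:9]=O>>N[CH:2]=[CH2:3].N#[C:4][CH:9]=O`. What changes in this step is this: a carbon-carbon bond forms, two carbon-carbon bonds break and a carbon-carbon single bond becomes a double bond; the class of this step holds steps that start from one molecule, taken from two public data sets and computed anew, that share one pattern of such changes with it. In the steps of one class the same bonds change and the same ones share an atom; the members have at most 10 non-hydrogen atoms.

What is the starting molecule? It is one open chain of four carbons, C4, C2, C3 and C9, with the carbon of a cyano group at one end and an aldehyde carbon at the other.

What sits on each reacting atom? C4 is triply bonded to the nitrogen of the cyano group and singly bonded to C2. C2 bears an amino group and one hydrogen. C3 is a methylene group between C2 and C9. C9 bears the aldehyde oxygen and one hydrogen.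

Which bonds change? C2-C4 breaks and C3-C9 breaks, and the chain is cut at these two bonds into two molecules. C9-C4 forms. C2-C3 rises to a double bond. At the saddle point the reacting atoms C2, C3, C9 and C4 form a ring of four atoms.

What is new in the products? In `N[CH:2]=[CH2:3]` the new feature is the carbon-carbon double bond, with the amino group on C2 and C3 now a methylene end. In `N#[C:4][CH:9]=O` the new feature is the bond between C9 and the cyano group, which C9 now bears beside its oxygen and hydrogen.

B3LYP-D3(BJ)/def2-SVP, gas phase, for energies, geometries and harmonic frequencies alike; in this class one molecule passes through the saddle point, and both barriers count from the minimum at the reactant end of the path. Zero-point energy is what a molecule's vibrations keep at absolute zero; a barrier takes in its change from starting point to saddle point. This step has an electronic barrier of 55.9 kcal/mol; with zero-point energy it stands at 53.7 kcal/mol: a correction of -2.2 kcal/mol. In the 406 steps counted for this class the median correction is -2.8 kcal/mol, four in five from -3.8 kcal/mol to -2.0 kcal/mol; this step's correction lies inside that range. For a further step of the class: its electronic barrier less 2.8 kcal/mol, margin 1.0 kcal/mol: enough in at least four of five counted steps. The rule's answer for this step is 53.1 kcal/mol, the calculated barrier 53.7 kcal/mol; they part by 0.6 kcal/mol: inside the margin.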